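`CC(=O)c1ccc([C:2]2=[C:1](Cl)[C:6](=[O:5])[C:3](=[O:4])[O:9]2)cc1>>CC(=O)c1ccc([C:2]([C:1](Cl)=[C:6]=[O:5])=[O:9])cc1.[C-:3]#[O+:4]`

`Cl[C:1]1=[C:2](Br)[O:9][C:3](=[O:4])[C:6]1=[O:5]>>[O+:4]#[C-:3].Cl[C:1]([C:2](Br)=[O:9])=[C:6]=[O:5]`

Taken from left to right as drawn, the one reaction is a loss of carbon monoxide from a furan-2,3-dione to an alpha-oxoketene and so is the other.

What stays the same in the 4-acetylphenyl member and the bromo member is the frame: on the left-hand side of each stands one molecule, a five-membered ring of four carbons and one oxygen, with two adjacent carbonyl groups and a chlorine on the ring's carbon-carbon double bond; on the right-hand side stand two molecules, an open chain and carbon monoxide. In the ring, C2 and C1 are joined by the double bond, C1 bears the chlorine, C6 and C3 are the carbonyl carbons with O5 and O4, and O9 links C3 to C2.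

Two bonds of the left-hand side are gone on the right-hand side, O9-C3 and C3-C6. The right-hand side joins no atoms that were unjoined on the left; its new bonds are multiple bonds between neighbours. C3 and O4 are now the carbon monoxide, and C3-O4 rises to a triple bond. O9-C2 rises to a double bond, which makes C2 a carbonyl carbon. C6-C1 rises to a double bond, which makes C6 the ketene carbon, and C1-C2 drops to a single bond.

The one group that changes is the group on C2: 4-acetylphenyl in the 4-acetylphenyl member, bromine in the bromo member. On the left-hand side it stands directly on the ring carbon C2, an atom whose bonds to O9 and C1 change. C2 is no end of a bond that breaks, but it is bonded to O9, which is. On the right-hand side the group stands on the same atom, now the carbonyl carbon of the chain.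

Two reaction energies within 1.0 kcal/mol of each other are too close to call; otherwise the more negative one is named as the lower; right-hand side less left-hand side, taken between the separate, relaxed molecules of the two sides: that is either member's reaction energy; only the medium changes; the reaction energies stay electronic and at B3LYP-D3(BJ)/def2-SVP; structures are not part of the comparison: reactants and products are the gas-phase ones in both media.

The 4-acetylphenyl member's reaction energy in the gas phase amounts to 28.8 kcal/mol, the bromo member's to 11.6 kcal/mol, so that the bromo member lies 17.2 kcal/mol lower.

In a conductor-like polarizable continuum model of acetonitrile the 4-acetylphenyl member shows a reaction energy of 30.7 kcal/mol, the bromo member one of 13.4 kcal/mol, so that the bromo member lies 17.3 kcal/mol lower.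

The difference, the bromo member's reaction energy less the 4-acetylphenyl member's, is what a formal exchange would cost or give: the bromo member's reaction forwards together with the 4-acetylphenyl member's backwards.

As the medium changes, the 4-acetylphenyl member's reaction energy shifts by +1.9 kcal/mol, the bromo member's by +1.8 kcal/mol; with its sign, the difference is -17.2 kcal/mol before and -17.3 kcal/mol after the change, 0.1 kcal/mol apart.

In this class, where 341 pairs of 235 reactions are counted, the median shift of a reaction energy is 1.7 kcal/mol in size, the median change of a difference 0.4 kcal/mol; eight in ten differences change by 1.0 kcal/mol or less; a lower member can be named in the gas phase in 196 pairs: in the conductor-like model of acetonitrile the same member is lower in 185, the other in 1, and the call is too close in 10; this pair is part of that count.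

For a pair of the class that was not counted, take the difference as it stands in the gas phase and use that value in the conductor-like model of acetonitrile: eight pairs out of ten stay within 1.0 kcal/mol; of the 196 ranked pairs the ranking survives in 185; single reaction energies are shifted at least twice as much, 1.7 kcal/mol against 0.4 kcal/mol in the median; whether the continuum model is right in itself, these counts do not say.

In this pair the difference changes by 0.1 kcal/mol, within the rule's 1.0 kcal/mol; in the gas phase as in the conductor-like model of acetonitrile, the lower reaction energy belongs to the bromo member.

How often such an estimate holds was counted on some computed cases of the class; for further cases it may hold less often.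

With the geometries unchanged, a better level, ωB97M-V/def2-TZVP, gives gas-phase reaction energies of +20.1 kcal/mol for the 4-acetylphenyl member and +6.5 kcal/mol for the bromo member.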